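`Clc1cccc([C:8]([O:6][CH2:3][C:4]#[CH:7])=[CH2:1])c1`

Bonds to make and break: C1-C7 forms and O6-C3 breaks, in `Clc1cccc([C:8]([O:6][CH2:3][C:4]#[CH:7])=[CH2:1])c1>>Clc1cccc([C:8](=[O:6])[CH2:1][CH:7]=[C:4]=[CH2:3])c1`. The step drawn here, read from left to right, is a propargyl Claisen-type [3,3]-sigmatropic rearrangement to an allene.

The left side is an ether with two carbon arms on O6. One arm is an enol ether unit: C8 carries O6, the meta-chlorophenyl ring and a double bond to the methylene end C1. The other arm is a propargyl group: O6 is bonded to the methylene C3, C3 to C4, and C4 is triple-bonded to C7, a terminal alkyne carbon with one hydrogen. Read along the chain, the reacting atoms run C1, C8, O6, C3, C4, C7, and the new bond joins the two ends of that chain, giving a ring of six atoms at the transition state. The right side is an aryl ketone with an allene on its side chain. C8-O6 rises to a double bond, the carbonyl. C1-C8 drops to a single bond, and C1 is a methylene between C8 and C7. C3-C4 rises to a double bond. C4-C7 is drawn double on the right, with C4 as the inner allene carbon, C3 as its methylene end and C7 bearing one hydrogen.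

Reaction energies are differences between the reactant and the product, each at its lowest located minimum; only the level of the energy changes: the geometries are those of B3LYP-D3(BJ)/def2-SVP; the energies are electronic, in the gas phase. From M06-2X/def2-TZVP to ωB97M-V/def2-TZVP this step's reaction energy goes from -22.8 kcal/mol to -25.7 kcal/mol: the reaction energy shifts by -2.9 kcal/mol. Among the 197 steps counted for this class, the shift has a median of -3.1 kcal/mol, eight of ten from -3.8 kcal/mol to -2.7 kcal/mol; among those counted, this step lies inside that span. As to a further step of the class, the class's rule gives its reaction energy at ωB97M-V/def2-TZVP as the one at M06-2X/def2-TZVP less 3.1 kcal/mol; the margin is 0.7 kcal/mol, as far as that span reaches from the median; what the margin covers is the shift's spread among the counted steps, not the error of either level. Applied to this step, the rule turns -22.8 kcal/mol into -25.9 kcal/mol (less 3.1 kcal/mol), where ωB97M-V/def2-TZVP gives -25.7 kcal/mol; 0.2 kcal/mol apart, inside the margin.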